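`[H]/N=[CH:9]\[C:3](C)(C)[C:6](=O)[OH:1]`

What sits at the reacting atoms? C3 is a quaternary carbon with two methyl groups, and it joins two unsaturated carbons: C9, the carbon of an imine, and C6, the carbon of a carboxylic acid group. The step as drawn is `[H]/N=[CH:9]\[C:3](C)(C)[C:6](=O)[OH:1]>>C[C:3](C)=[C:6]=O.[H]/N=[CH:9]\[OH:1]`.

A class here gathers steps in which the same bonds change; in this step a carbon-oxygen bond forms, a carbon-carbon bond breaks, a carbon-oxygen bond breaks and a carbon-carbon single bond becomes a double bond; its fellow members are steps that start from one molecule, from two public data sets, recomputed here. Membership goes by the changing bonds and by which of them share an atom, not by what else the molecule bears; the largest member has 10 non-hydrogen atoms.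

What does each of the other reacting atoms carry at the start? C9 bears one hydrogen and a double bond to the imine nitrogen, which has a hydrogen of its own. C6 bears a carbonyl oxygen and the hydroxyl oxygen O1, and O1 bears one hydrogen.

Which bonds change between these atoms? C6-O1 breaks and C3-C9 breaks, C9-O1 forms, and C3-C6 rises to a double bond, all in the same step. At the saddle point the reacting atoms C3, C6, O1 and C9 form a ring of four atoms.

What is new in the products? The single reactant gives two molecules. In `C[C:3](C)=[C:6]=O`, dimethylketene, C3 bears its two methyl groups and the double bond to C6, and C6 stands between two double bonds. In `[H]/N=[CH:9]\[OH:1]`, the imine carbon C9 now bears the hydroxyl oxygen O1 in place of C3.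

Counted from the minimum at the reactant end of the path: electronic energies, gas phase, geometries from B3LYP-D3(BJ)/def2-SVP throughout.

The barrier of this step: 82.1 kcal/mol at M06-2X/def2-TZVP; 82.8 kcal/mol at ωB97M-V/def2-TZVP; the move, +0.7 kcal/mol. That move has a median of -2.2 kcal/mol in its class (343 steps computed alike) and runs from -3.1 kcal/mol to -0.5 kcal/mol in eight of ten: this step lies over the upper end of that span. For a next step of this class computed alike, add the class's median to its barrier at M06-2X/def2-TZVP and allow 1.7 kcal/mol either way for the barrier at ωB97M-V/def2-TZVP: the sum lay that near in eight of ten or more of the steps counted. With nothing added this step's barriers at M06-2X/def2-TZVP and at ωB97M-V/def2-TZVP lie 0.7 kcal/mol apart; the sum with the median, 79.9 kcal/mol, is 2.9 kcal/mol off, outside the allowance; on this step the median added makes the miss larger, not smaller. This step is one of the 343 steps counted.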